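A: Which bonds does this step make, and how far does its number shift between two methods?

B: Look at the groups on the reacting atoms in `[CH:9]#[N+:2][CH2-:8].CC(C)[C:6]#[C:3]C>>CC(C)[C:6]1=[C:3](C)[CH:9]=[N:2][CH2:8]1`: on the alkyne, C6 carries an isopropyl group and C3 a methyl group, and on the ylide, C9 carries one hydrogen and C8 two hydrogens. As drawn, from left to right, this step is a 1,3-dipolar cycloaddition of a nitrile ylide to an alkyne. The ylide is a chain of three atoms, C9, N2 and C8, with a formal positive charge on N2 and a formal negative charge on C8. The alkyne is an open chain with a triple bond between C3 and C6. On the product side, C9-C3 is a new bond, and C8-C6 is a new bond. Neither partner gives up a bond outright: C3-C6, triple in the alkyne, is a double bond in the product, and the carbon-nitrogen triple bond of the ylide is a double bond there. The product is a neutral ring of five atoms, one of them nitrogen.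

Reaction energies are differences between the separate, relaxed molecules of the two sides; electronic energies in the gas phase are used throughout; both levels are run on one set of geometries, from B3LYP-D3(BJ)/def2-SVP. From B3LYP-D3(BJ)/def2-SVP to ωB97M-V/def2-TZVP this step's reaction energy goes from -89.5 kcal/mol to -92.7 kcal/mol, a shift of -3.2 kcal/mol. In this class, with 296 steps counted, the shift has its median at -2.9 kcal/mol; -4.5 kcal/mol to -2.2 kcal/mol holds eight of ten; this step is among those counted and lies inside that span. On a further step of the class, the class's rule gives that step's reaction energy at ωB97M-V/def2-TZVP as the one at B3LYP-D3(BJ)/def2-SVP less 2.9 kcal/mol, with a margin of 1.6 kcal/mol, that span's farthest reach from its median; the margin is on the shift between the two levels alone, not on how accurate either level is. On this step: -89.5 kcal/mol less 2.9 kcal/mol gives -92.4 kcal/mol; at ωB97M-V/def2-TZVP the calculation gives -92.7 kcal/mol; the two values lie 0.3 kcal/mol apart, inside the margin.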